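Here is the step on the board: `CC(=O)N(C)[C:6](/[CH:7]=[CH:5]\[CH:4]=[CH2:3])=[C:1]=O>>CC(=O)N(C)[C:6]1=[CH:7][CH:5]=[CH:4][CH2:3][C:1]1=O`.

Let us name the bonds. C1-C3 forms, and this new bond closes a ring between the ketene carbon C1 and the methylene end C3. Nothing breaks outright. C1-C6 drops to a single bond, C7-C5 drops to a single bond, and C4-C3 drops to a single bond. C6-C7 rises to a double bond, and C5-C4 rises to a double bond. C6 keeps its nitrogen, with the methyl and acetyl groups on it, and C1 keeps its oxygen. The product as drawn carries a six-membered ring.

As drawn, from left to right, this step is a six-electron ring closure of a dienylketene to a cyclohexa-2,4-dienone.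

How high is the saddle point between these two structures? And when we quote that height, which of several correct numbers do we mean? Let us agree on a convention before we write anything down. What follows is electronic energy at ωB97M-V/def2-TZVP on geometries from B3LYP-D3(BJ)/def2-SVP in the gas phase wherever nothing else is named, with each barrier counted from the reactant at its lowest located minimum. The step then has a barrier of 10.2 kcal/mol in electronic energy above the reactant at its lowest located minimum at ωB97M-V/def2-TZVP//B3LYP-D3(BJ)/def2-SVP in the gas phase. That is our starting number, and now we change one thing at a time, beginning with the kind of energy.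

Zero-point energy is the vibrational energy a molecule retains even at absolute zero. With that term included, we arrive at a barrier of 9.7 kcal/mol in electronic energy with zero-point energy above the reactant at its lowest located minimum at ωB97M-V/def2-TZVP//B3LYP-D3(BJ)/def2-SVP in the gas phase. Going from electronic energy to electronic energy with zero-point energy at B3LYP-D3(BJ)/def2-SVP in the gas phase moves the barrier, counted from the reactant at its lowest located minimum, by 0.5 kcal/mol, which counts as about the same. With enthalpy we reach a barrier of 9.0 kcal/mol in enthalpy above the reactant at its lowest located minimum at ωB97M-V/def2-TZVP//B3LYP-D3(BJ)/def2-SVP in the gas phase. Going from electronic energy to enthalpy at B3LYP-D3(BJ)/def2-SVP in the gas phase lowers the barrier, counted from the reactant at its lowest located minimum, by 1.2 kcal/mol. Free energy is next, and here we write a barrier of 10.8 kcal/mol in free energy (harmonic, 1 atm) above the reactant at its lowest located minimum at ωB97M-V/def2-TZVP//B3LYP-D3(BJ)/def2-SVP in the gas phase. Going from electronic energy to free energy (harmonic, 1 atm) at B3LYP-D3(BJ)/def2-SVP in the gas phase moves the barrier, counted from the reactant at its lowest located minimum, by 0.6 kcal/mol, which counts as about the same. Now we treat the low modes differently, and we reach a barrier of 10.6 kcal/mol in free energy (low modes after Grimme, 1 atm) above the reactant at its lowest located minimum at ωB97M-V/def2-TZVP//B3LYP-D3(BJ)/def2-SVP in the gas phase. Going from electronic energy to free energy (low modes after Grimme, 1 atm) at B3LYP-D3(BJ)/def2-SVP in the gas phase moves the barrier, counted from the reactant at its lowest located minimum, by 0.4 kcal/mol, which counts as about the same. Then we turn to the standard state, where the harmonic treatment gives a barrier of 10.8 kcal/mol in free energy (harmonic, 1 M) above the reactant at its lowest located minimum at ωB97M-V/def2-TZVP//B3LYP-D3(BJ)/def2-SVP in the gas phase. Going from electronic energy to free energy (harmonic, 1 M) at B3LYP-D3(BJ)/def2-SVP in the gas phase moves the barrier, counted from the reactant at its lowest located minimum, by 0.6 kcal/mol, which counts as about the same. The treatment of the low modes gives a barrier of 10.6 kcal/mol in free energy (low modes after Grimme, 1 M) above the reactant at its lowest located minimum at ωB97M-V/def2-TZVP//B3LYP-D3(BJ)/def2-SVP in the gas phase. Going from electronic energy to free energy (low modes after Grimme, 1 M) at B3LYP-D3(BJ)/def2-SVP in the gas phase moves the barrier, counted from the reactant at its lowest located minimum, by 0.4 kcal/mol, which counts as about the same.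

Now we keep the geometries untouched and change only the level. On the geometries optimised at B3LYP-D3(BJ)/def2-SVP, the saddle point's and those of the minima on both sides, the barrier in electronic energy above the reactant at its lowest located minimum in the gas phase comes to 8.2 kcal/mol at B3LYP-D3(BJ)/def2-SVP, 8.4 kcal/mol at B3LYP/6-31G(d), 7.6 kcal/mol at B3LYP-D3(BJ)/6-31G(d), 9.9 kcal/mol at ωB97X-D/def2-SVP and 10.2 kcal/mol at ωB97M-V/def2-TZVP. Taking these one by one, set against B3LYP-D3(BJ)/def2-SVP, B3LYP/6-31G(d)//B3LYP-D3(BJ)/def2-SVP moves the barrier, counted from the reactant at its lowest located minimum, by 0.2 kcal/mol, which counts as about the same, both in electronic energy in the gas phase. Next, set against B3LYP-D3(BJ)/def2-SVP, B3LYP-D3(BJ)/6-31G(d)//B3LYP-D3(BJ)/def2-SVP moves the barrier, counted from the reactant at its lowest located minimum, by 0.6 kcal/mol, which counts as about the same, both in electronic energy in the gas phase. And finally, set against B3LYP-D3(BJ)/def2-SVP, ωB97X-D/def2-SVP//B3LYP-D3(BJ)/def2-SVP raises the barrier, counted from the reactant at its lowest located minimum, by 1.7 kcal/mol, both in electronic energy in the gas phase.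

Where does the step lead? The step closes with a reaction energy in electronic energy between the minima at the two ends of the path at ωB97M-V/def2-TZVP//B3LYP-D3(BJ)/def2-SVP in the gas phase that comes to -34.9 kcal/mol. We also have a reaction energy in electronic energy between the minima at the two ends of the path at B3LYP-D3(BJ)/def2-SVP in the gas phase that comes to -34.3 kcal/mol.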